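`COC[CH2:9][CH2:4][N+:5](C)(C)[CH2-:8]`

C9 carries a methoxymethyl group, the hydrogen named H9 and one further hydrogen, and it is bonded to C4, a methylene carbon. C4 is joined to N5, the positively charged nitrogen, which also holds two methyl groups and C8, a methylene carbon with the negative formal charge. The reaction as drawn is `COC[CH2:9][CH2:4][N+:5](C)(C)[CH2-:8]>>C[N:5](C)[CH3:8].COC[CH:9]=[CH2:4]`. The step drawn here, read from left to right, is an alpha',beta elimination of a free ammonium ylide over five centres, the ylide carbon taking the beta hydrogen, giving an alkene and a tertiary amine. The left side is one neutral molecule, `[CH2-:8][N+:5](C)(C)[CH2:4][CH2:9]COC`, an ammonium ylide whose three-carbon chain ends in a methoxy group. The right side has two molecules: trimethylamine, `C[N:5](C)[CH3:8]`, and allyl methyl ether, `[CH2:4]=[CH:9]COC`. H9 passes from C9 to C8: H9-C8 forms and H9-C9 breaks. C4-N5 breaks as well, which parts the amine from the carbon chain. C9-C4 rises to a double bond. On the product side, C8 is a methyl carbon on N5, and neither atom has a formal charge. Electronic energies in the gas phase are used throughout; the geometries come from B3LYP-D3(BJ)/def2-SVP and stay the same at both levels; reaction energies are differences between the separate, relaxed molecules of the two sides. The reaction energy of this step is -45.6 kcal/mol at B3LYP/def2-SVP, -38.5 kcal/mol at B3LYP-D3(BJ)/def2-SVP: a shift of +7.1 kcal/mol. For this class (34 counted steps), the shift has a median of +7.7 kcal/mol, eight of ten from +6.8 kcal/mol to +7.9 kcal/mol; this step, one of those counted, lies inside that span. For a further step of this class, the reaction energy at B3LYP-D3(BJ)/def2-SVP is estimated as the one at B3LYP/def2-SVP plus 7.7 kcal/mol, allowing 0.9 kcal/mol, that span's farthest reach from its median; the margin is on the shift between the two levels alone, not on how accurate either level is. This step by the rule: -45.6 kcal/mol plus 7.7 kcal/mol comes to -37.9 kcal/mol, where B3LYP-D3(BJ)/def2-SVP gives -38.5 kcal/mol, 0.6 kcal/mol away, inside the margin.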